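`FC(F)(F)/[CH:3]=[CH:2]/[CH:7]=[CH2:4].CN(C)C(=O)[C:1]#[CH:5]`

Which bonds do you have to make, and which do you have to take apart? Two bonds form, C4-C1 and C3-C5, and you can find the atoms of both in this drawing: `FC(F)(F)/[CH:3]=[CH:2]/[CH:7]=[CH2:4].CN(C)C(=O)[C:1]#[CH:5]>>CN(C)C(=O)[C:1]1=[CH:5][C@H:3](C(F)(F)F)[CH:2]=[CH:7][CH2:4]1`. The step drawn here, read from left to right, is a Diels-Alder reaction with an alkyne as the dienophile. Turning an acyl group about its bond to the alkyne carbon can give more than one saddle point, and only one of them is given here, so its barrier is not shown to be the lowest; a check of eight reactions of amide, aldehyde, trifluoromethyl ketone and diester alkynes (b3lyp-d3bj with def2-svp, up to five starts each) found two to four, the two lowest about the same in height on six, close on two.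

Start on the left. What is the diene? It is `[CH2:4]=[CH:7]/[CH:2]=[CH:3]/C(F)(F)F`, an open chain of four carbons in the order C3, C2, C7, C4. C4 is a methylene end, carrying two hydrogens. C3 is the other end of the chain, carrying one hydrogen and the trifluoromethyl group. And the alkyne? It is `[CH:5]#[C:1]C(=O)N(C)C`, with C1 and C5 as its two triply bonded carbons. C5 carries a hydrogen, and C1 carries the carbonyl carbon of a dimethylamide group.

Now the right side: what do you get? You get one molecule, `CN(C)C(=O)[C:1]1=[CH:5][C@H:3](C(F)(F)F)[CH:2]=[CH:7][CH2:4]1`, with a ring of six carbons. Walk round it and you meet C1, C5, C3, C2, C7, C4 and then C1 again. What becomes of the bonds that were already there? C2-C3 drops to a single bond, and so does C4-C7. C7-C2 rises to a double bond. C1-C5 drops to a double bond. Does any pair of atoms bonded on the left come apart on the right? No pair does. In the ring, C4 is a methylene group between C1 and C7. C3 is a stereocentre, drawn with one configuration.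

The energies are electronic, in the gas phase; the two levels differ in how the energy is computed, not in the structures: the geometries are those of B3LYP-D3(BJ)/def2-SVP; a reaction energy is the difference between the separate, relaxed molecules of the two sides. From B3LYP/def2-SVP to B3LYP-D3(BJ)/def2-SVP this step's reaction energy goes from -59.4 kcal/mol to -68.5 kcal/mol: a shift of -9.1 kcal/mol. Within the class, over 393 counted steps, shifts run from -11.8 kcal/mol to -7.0 kcal/mol in eight cases of ten, with a median of -9.3 kcal/mol; this step is not among those counted; it lies inside that span. With a further step of this class in hand, its reaction energy at B3LYP/def2-SVP less 9.3 kcal/mol stands for the one at B3LYP-D3(BJ)/def2-SVP, with a margin of 2.5 kcal/mol, that span's farthest reach from its median; the margin is on the shift between the two levels alone, not on how accurate either level is. Applied to this step, the rule turns -59.4 kcal/mol into -68.7 kcal/mol (less 9.3 kcal/mol); at B3LYP-D3(BJ)/def2-SVP the calculation gives -68.5 kcal/mol; the two values lie 0.2 kcal/mol apart, inside the margin; taken over unchanged, the value at B3LYP/def2-SVP would lie 9.1 kcal/mol from the one at B3LYP-D3(BJ)/def2-SVP.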